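`C/[CH:1]=[CH:7]\O.C=[C:9](C)[NH2:5]`

Which bonds change in the ring of four reacting atoms, C9, C1, C7 and N5, at the saddle point of the step `C/[CH:1]=[CH:7]\O.C=[C:9](C)[NH2:5]>>C=[C:9](C)[CH:1](C)[CH:7](O)[NH2:5]`, and what does its barrier come to? A carbon-carbon bond forms, a carbon-nitrogen bond forms, a carbon-nitrogen bond breaks and a carbon-carbon double bond becomes a single bond: this pattern the step shares with the other members of its class, steps that start from two molecules, all from a public data set, all recomputed at one level. Of a structure only the changing bonds, and which of them have an atom in common, decide on membership; 10 non-hydrogen atoms is the largest member's size. One molecule, `C/[CH:1]=[CH:7]\O`, is an enol: C1 and C7 share a carbon-carbon double bond, C1 bears a methyl group and a hydrogen, and C7 bears a hydroxyl group and a hydrogen. The other, `C=[C:9](C)[NH2:5]`, is an enamine: C9 bears a methylene end through a double bond, a methyl group and the amino group, whose nitrogen is N5. C9-C1 forms between the amino-bearing carbon of the enamine and the methyl-bearing carbon of the enol. N5-C7 forms between the nitrogen and the hydroxyl-bearing carbon. C9-N5 breaks, and C7-C1 drops to a single bond. The product, `C=[C:9](C)[CH:1](C)[CH:7](O)[NH2:5]`, holds the two new bonds: C9 now bears C1 in place of N5, C1 bears C9 beside its methyl group, and C7 bears the hydroxyl group and the amino group on one carbon. Both barriers count from the separated molecules, at B3LYP-D3(BJ)/def2-SVP in the gas phase, with geometries and harmonic frequencies of that level; in this class two molecules meet at the saddle point. The zero-point energy is the vibrational energy left at absolute zero; the saddle point's share less the starting point's is added to the electronic barrier. This step's barrier is 57.2 kcal/mol in electronic energy and 57.8 kcal/mol with zero-point energy: a correction of +0.6 kcal/mol. 210 of this class's steps give a median correction of +1.1 kcal/mol; their middle four fifths span +0.3 kcal/mol to +1.9 kcal/mol; the step told here lies inside that range. On a further step of the class add 1.1 kcal/mol to the electronic barrier and keep a margin of 0.8 kcal/mol: that held in at least four of five counted steps. For this step the sum is 58.3 kcal/mol, the computed barrier 57.8 kcal/mol: a gap of 0.5 kcal/mol, inside the margin.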